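The bonds that have to be made and broken are read from the reaction as drawn, `CC(C)(C)[c:2]1[n:3][n:6](C)[c:7](=O)[o:8]1>>CC(C)(C)[C:2]#[N+:3][N-:6]C.O=[C:7]=[O:8]`. Two bonds break, C2-O8 and N6-C7, and no bond forms between atoms that start apart. The reactant `C[n:6]1[n:3][c:2](C(C)(C)C)[o:8][c:7]1=O` is a five-membered ring. Going round it from the carbon that bears the tert-butyl group, the atoms are C2, N3, N6, C7 and O8. C2 is doubly bonded to N3, N6 carries the methyl group, C7 carries a carbonyl oxygen outside the ring, and O8 links C7 back to C2. Cutting C2-O8 and N6-C7 divides the ring into two fragments. One fragment holds C7, O8 and the carbonyl oxygen, and it is carbon dioxide, `O=[C:7]=[O:8]`. In this fragment C7-O8 rises to a double bond, and C7 ends with two double bonds to oxygen. The other fragment holds the tert-butyl group, C2, N3, N6 and the methyl group, and it is the open chain `C[N-:6][N+:3]#[C:2]C(C)(C)C`. Its C2-N3 link is drawn double in the reactant and triple in the product. N3-N6 is drawn single on both sides. Counting bonds at each atom of the chain, C2 trades its link to O8 for a third bond to N3. N3 then has four bonds to two neighbours, which is its formal positive charge. N6 ends with two neighbours, N3 and the methyl carbon, which is its formal negative charge. The tert-butyl and methyl groups stay as drawn. What remains is the height of the saddle point separating the ring from the two fragments.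

Energies are electronic, at B3LYP-D3(BJ)/def2-SVP; the barrier is counted from the minimum at the reactant end of the path; each number in a solvent rests on single points at the gas-phase geometries and is set against the gas phase; 0.5 kcal/mol or less counts as about the same. For the loss of carbon dioxide from the ring, the calculation finds a barrier of 53.4 kcal/mol in the gas phase. In acetonitrile the conductor-like model lowers the barrier by 4.6 kcal/mol and SMD lowers it by 3.6 kcal/mol. In toluene the conductor-like model lowers the barrier by 2.4 kcal/mol and SMD lowers it by 1.6 kcal/mol. Of the two solvents in the conductor-like model, acetonitrile gives the lower barrier, by 2.2 kcal/mol. Charges are IAO charges. The labelled atoms are the ring atoms of the reactant as drawn, C2, N3, N6, C7 and O8, where C2-O8 and N6-C7 break, C7-O8 rises to a double bond and C2-N3 rises to a triple bond. At the transition state the labelled atoms bear about as much charge, signs aside, as at the reactant end of the path. In every 100 steps computed alike whose labelled atoms bear about as much charge, signs aside, at the transition state, acetonitrile in the conductor-like model lowers the barrier in 46, raises it in 18 and leaves it about the same in 36: this step belongs to the 46 with the lower barrier; in SMD acetonitrile lowers this step's barrier.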